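Question: for the fragmentation `[H]/N=[C:1](\[NH2:7])[N:8]1[O:9][CH:6]1C>>C[CH:6]=[O:9].N=[C:1]=[N:8][NH2:7]`, how far does the barrier differ from one level of theory to another when every level is applied to the same optimised structures?

Answer. The bonds to be made and broken come straight from the drawn structures. N8-N7 forms. C1-N7 breaks, C6-N8 breaks and N8-O9 breaks. In the reactant `[H]/N=[C:1](\[NH2:7])[N:8]1[O:9][CH:6]1C`, N8, O9 and C6 make up a three-membered ring, and N8 also carries the carbon C1, which in turn holds the amino nitrogen N7 and an imino group. With both ring bonds at N8 gone, C6 and O9 stay joined to each other, and C6-O9 rises to a double bond, which leaves the aldehyde `CC=O`. The amino group moves from C1 to N8, and N8-C1 rises to a double bond, so that C1 is doubly bonded to a nitrogen on each side in `N=C=NN`. One bond forms and three break in the same step.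

The saddle point and the minima on both sides of it were optimised at B3LYP-D3(BJ)/def2-SVP in the gas phase; each further level is a single point on those structures. Two things are open. What does going from the level of the optimisation to each other level do to the barrier? And how high is the barrier at each of them?

An energy needs its convention: barriers are counted from the minimum at the reactant end of the path; unless something else is named they are given in electronic energy, in the gas phase, at B3LYP-D3(BJ)/def2-SVP.

The shifts are taken in turn, starting with the level that keeps the basis set of the optimisation. Here, set against B3LYP-D3(BJ)/def2-SVP, B3LYP/def2-SVP//B3LYP-D3(BJ)/def2-SVP moves the barrier, counted from the minimum at the reactant end of the path, by 0.2 kcal/mol, which counts as about the same, both in electronic energy in the gas phase. Next comes the level with another functional and another basis set: set against B3LYP-D3(BJ)/def2-SVP, M06-2X/def2-TZVP//B3LYP-D3(BJ)/def2-SVP raises the barrier, counted from the minimum at the reactant end of the path, by 8.1 kcal/mol, both in electronic energy in the gas phase.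

Now the barriers themselves, in that order of levels. According to the calculation, the barrier in electronic energy above the minimum at the reactant end of the path in the gas phase, always with the saddle point and the minima on both sides as optimised at B3LYP-D3(BJ)/def2-SVP, comes to 42.2 kcal/mol at B3LYP-D3(BJ)/def2-SVP, 42.5 kcal/mol at B3LYP/def2-SVP and 50.3 kcal/mol at M06-2X/def2-TZVP.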